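Notes on what sits where, read off the drawing: `[CH:8]#[N+:7][S-:9].CO[CH:3]=[CH2:6]>>CO[C@@H:3]1[CH:8]=[N:7][S:9][CH2:6]1`.

As drawn, from left to right, this step is a 1,3-dipolar cycloaddition of a nitrile sulfide to an alkene.

The left molecule is a chain of three heavy atoms. C8 carries one hydrogen, and its triple bond goes to N7. N7 carries the formal positive charge and is bonded to S9. S9 closes the chain and carries the formal negative charge. The two ends of this molecule are C8 and S9, with N7 between them, and the hydrogen on C8 is the one group on either end.

The right molecule is a two-carbon alkene with a methoxy group on one end. C3 bears the methoxy oxygen and one hydrogen. C6 is the methylene end, with two hydrogens and no other group. The methyl of the methoxy group sits on the oxygen, one atom away from C3, and takes no part in the bond changes.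

Two bonds form, each from one end of the left molecule to one end of the alkene. C8-C3 forms, joining the hydrogen-bearing carbon to the methoxy-bearing carbon. S9-C6 forms, joining the sulfur to the methylene end. C3-C6 drops to a single bond. C8-N7, a triple bond on the left, is a double bond on the right. No bond breaks as drawn: the nitrogen-sulfur bond is a single bond on each side, and the methoxy group stays on C3.

The product has a new five-membered ring, running C3, C8, N7, S9, C6 and back to C3, with three carbons, one nitrogen and one sulfur. N7 and S9 carry no formal charge in it. C3 now bears the methoxy group, one hydrogen, C8 and C6, and is drawn as a stereocentre of one configuration.

Both barriers count from the separated molecules, at B3LYP-D3(BJ)/def2-SVP, with geometries and harmonic frequencies of that level, as ideal gases at 298.15 K and 1 atm each; in this class two molecules meet at the saddle point.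

From electronic to Gibbs free energy a barrier adds three changes: zero-point energy, thermal enthalpy, and entropy times minus the temperature.

The barrier goes from 8.5 kcal/mol in electronic energy to 20.3 kcal/mol in free energy: by +11.8 kcal/mol.

The entropy term alone comes to +11.5 kcal/mol: at the saddle point two molecules move as one unit, and free motion has turned into vibration.

Four in five of 491 counted reactions of the class show a correction from +12.2 kcal/mol to +14.8 kcal/mol, median +13.3 kcal/mol; here it lies under that range.

Among these reactions a correction of +13.3 kcal/mol brought the electronic barrier to the one in free energy, within a margin of 1.5 kcal/mol, in at least four cases in five.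

8.5 kcal/mol plus 13.3 kcal/mol makes 21.8 kcal/mol; computed: 20.3 kcal/mol; the gap, 1.5 kcal/mol, lies inside the margin; the margin is the longer of that range's two sides from the median, so a reaction beyond the end nearer the median can still lie inside it.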